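The bonds to be made and broken in this step, `CC1(O)N[C:7](C)(C)[CH:8]1[OH:9]>>CC(O)(N[CH:7](C)C)[CH:8]=[O:9]`, are C7-H9 on the one side and O9-H9 and C7-C8 on the other. The steps of its class are taken from two public data sets and computed anew: those in which the same pattern of bonds between the same elements forms, breaks and changes in order. The reactant, `C[C:7]1(C)NC(C)(O)[CH:8]1[OH:9]`, is an azetidine: a saturated ring of four atoms, one nitrogen and three carbons. The ring nitrogen carries one hydrogen and is bonded to C7 and to the one ring carbon that has no label. C7 carries two methyl groups and no hydrogen, so its four bonds go to these two methyl carbons, the nitrogen and C8. C8 is a ring carbon that carries one hydrogen and the hydroxyl oxygen O9, and its fourth bond goes to the unlabelled ring carbon. H9 is the hydroxyl hydrogen on O9. The unlabelled ring carbon carries a methyl group and a second hydroxyl group, so the nitrogen and an oxygen share that carbon. The O9-H9 bond breaks and H9 goes to C7, where the new bond C7-H9 forms. The ring bond C7-C8 breaks in the same step, and C8-O9 rises to a double bond. At the saddle point the reacting atoms C7, C8, O9 and H9 form a ring of four atoms. The product, `C[CH:7](C)NC(C)(O)[CH:8]=[O:9]`, is an open chain: C7, now bearing the former H9, is the carbon of an isopropyl group on the nitrogen, and C8 with O9 is an aldehyde group on the formerly unlabelled ring carbon. Barriers from the minimum at the reactant end of the path, in electronic energy, in the gas phase, on geometries optimised at B3LYP-D3(BJ)/def2-SVP. This step's barrier is 77.7 kcal/mol at B3LYP/def2-SVP and 77.5 kcal/mol at B3LYP-D3(BJ)/def2-SVP: it moves by -0.2 kcal/mol. Among the 194 steps of its class computed alike the median move is 0.0 kcal/mol; between -0.4 kcal/mol and +0.4 kcal/mol lie eight of ten: this step lies inside that span. Between B3LYP/def2-SVP and B3LYP-D3(BJ)/def2-SVP the class's median move is small, 0.0 kcal/mol: on a next step of this class computed alike it is the allowance that counts: 0.4 kcal/mol around the barrier at B3LYP/def2-SVP with the median added, as in eight of ten or more of these steps. This step's own sum, 77.7 kcal/mol, misses its barrier at B3LYP-D3(BJ)/def2-SVP by 0.2 kcal/mol: within the allowance; without the median added the miss is 0.2 kcal/mol; this step is itself among the 194 steps counted.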